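The step as drawn: `COC[C:9]#[N+:4][CH-:7]/[C:6](C)=[N:1]/C>>COC[c:9]1[n:1](C)[c:6](C)[cH:7][n:4]1`.

The step drawn here, read from left to right, is a ring closure of a C-imidoyl nitrile ylide to an imidazole.

C9, a carbon of the triple bond, carries a methoxymethyl group, and its partner in that bond, N4, bears the formal positive charge. N4 is also bonded to C7, a carbon with one hydrogen and the formal negative charge. C7 is bonded to C6, which carries a methyl group and stands double-bonded to N1, and N1 carries a methyl group of its own. The reactant is an open chain running C9, N4, C7, C6, N1, with C9 and N1 at its two ends. The new bond C9-N1 forms and closes the chain. C9-N4 drops to a double bond, C7-C6 rises to a double bond, and C6-N1 drops to a single bond. The product is a five-membered ring with two nitrogens and no formal charges. In it C9 stands between N1 and N4, and N4 carries no group beyond its two ring neighbours.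

The barriers told here are electronic energies, all at B3LYP-D3(BJ)/def2-SVP; every barrier is taken from the reactant at its lowest located minimum; a solvent model enters by single points alone, on the geometries optimised in the gas phase. For this step a barrier of 2.4 kcal/mol in the gas phase stands beside one of 3.1 kcal/mol in a conductor-like polarizable continuum model of acetonitrile: the change of medium shifts the barrier by +0.7 kcal/mol. Among the steps counted for the class, 64 in all, the barrier shifts by a median of +0.9 kcal/mol, in eight of ten steps by +0.4 kcal/mol to +1.3 kcal/mol; this step, itself counted, lies within that span. For a further step that belongs to this class, its barrier in the gas phase plus 0.9 kcal/mol stands for the one in the conductor-like model of acetonitrile, in most cases within 0.5 kcal/mol, the span's greatest distance from the median; such a margin leaves the continuum model's own error aside; at 0.5 kcal/mol the margin is over half of the median's 0.9 kcal/mol: the rule says which way the barrier shifts rather than how far. For the step at hand, 2.4 kcal/mol plus 0.9 kcal/mol gives 3.3 kcal/mol, beside 3.1 kcal/mol computed in the conductor-like model of acetonitrile, so that 0.2 kcal/mol lies between the two, inside the margin; had nothing been added, 0.7 kcal/mol would lie between the two.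

How often such an estimate holds was counted on some computed cases of the class; for further cases it may hold less often.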